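In the reactant `C1CC([C:7]([O:5][CH2:6][CH:2]=[CH2:1])=[CH2:9])C1`, O5 links two carbon fragments. On one side stands the allyl unit C6, C2 and C1, with C6 bonded to O5 and a terminal methylene at C1. On the other side stands the vinyl unit C7 and C9, with C9 a terminal methylene and C7 bearing the cyclobutyl group. The allyl carbons carry hydrogen alone, and the cyclobutyl group is the one substituent on the reacting framework.

The reaction `C1CC([C:7]([O:5][CH2:6][CH:2]=[CH2:1])=[CH2:9])C1>>C1CC([C:7](=[O:5])[CH2:9][CH2:1][CH:2]=[CH2:6])C1` joins the two methylene ends: C9-C1 forms and O5-C6 breaks. In the same step C7-O5 rises to a double bond, C6-C2 rises to a double bond, C9-C7 drops to a single bond and C2-C1 drops to a single bond. The product `[CH2:6]=[CH:2][CH2:1][CH2:9][C:7](=[O:5])C1CCC1` is a ketone with the cyclobutyl group on the carbonyl carbon C7.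

Both paths make and break exactly these bonds. They go by the shape of the transition state, in which the reacting atoms form a ring of six atoms: chair on one path, boat on the other.

From the structures alone, the forecaster reasoned that nothing on the framework would force the boat or penalize the chair. The cyclobutyl group on C7 should affect both paths nearly equally. In the chair the two fragments should stay staggered. In the boat the hydrogens on C1, C2, C6 and C9 would come into eclipsed contact. The p orbitals at C2 and C7 would also be brought close enough to repel each other. The forecaster expected that the chair path would have the lower barrier. It guessed a size for the gap as well.

What follows is electronic energy at ωB97M-V/def2-TZVP on geometries from B3LYP-D3(BJ)/def2-SVP in the gas phase wherever nothing else is named, with each barrier counted from the reactant at its lowest located minimum. Concerning the order of the two barriers, the blind forecast that the chair path would have the lower barrier holds: the barrier in electronic energy above the reactant at its lowest located minimum at ωB97M-V/def2-TZVP//B3LYP-D3(BJ)/def2-SVP in the gas phase on the chair path, 32.5 kcal/mol, is lower than that on the boat path, 37.6 kcal/mol. The blind forecast of 6.0 kcal/mol for the gap by which the chair path would lie below the other, both barriers taken in electronic energy above the reactant at its lowest located minimum at ωB97M-V/def2-TZVP//B3LYP-D3(BJ)/def2-SVP in the gas phase, came out 0.9 kcal/mol too large, which counts as a hit.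

Across the fork, the chair path is favoured over the boat path, of the paths computed: the barrier in electronic energy above the reactant at its lowest located minimum at ωB97M-V/def2-TZVP//B3LYP-D3(BJ)/def2-SVP in the gas phase of the boat path lies 5.1 kcal/mol above that of the chair path.

What sets the two transition states apart? The next question is how far each bond has moved at the two saddle points. Bond orders are Wiberg bond orders in the IAO basis, at B3LYP-D3(BJ)/def2-SVP. The two paths are about the same in the mean share of their change in bond order that the two forming and breaking bonds have made, the share of its change in bond order that C9-C1 has made and the synchronicity, all at the transition state.

The bond to look at next is O5-C6, the link between the allyl unit and the oxygen. The share of its change in bond order that O5-C6 has made at the chair transition state, 50%, is smaller than that at the boat transition state, 56%. Within each transition state the two bonds can be set against each other: at the chair transition state, O5-C6 is further along than C9-C1, and at the boat transition state, O5-C6 is further along than C9-C1. As for where the saddle point stands on the path, the transition state is central in both paths.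

The two paths share one product, `C=CCCC(=O)C1CCC1`. The reaction energy in electronic energy between the separate, relaxed molecules of the two sides at ωB97M-V/def2-TZVP//B3LYP-D3(BJ)/def2-SVP in the gas phase on the chair path, -20.4 kcal/mol, and that on the boat path, -20.4 kcal/mol, are about the same.

The barriers can also be read on the level that supplied the geometries. The barrier in electronic energy above the reactant at its lowest located minimum at B3LYP-D3(BJ)/def2-SVP in the gas phase on the boat path, 32.1 kcal/mol, is higher than that on the chair path, 27.6 kcal/mol.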